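The reacting atoms of the diazo ketone `[N-:2]=[N+:6]=[CH:7][C:1](=O)[CH2:3]CC1CCC1` form one connected chain. The carbonyl carbon C1 bears the oxygen and has two carbon neighbours, C7 and C3, and it bears no hydrogen. C7 is the diazo carbon: it bears one hydrogen and is joined to N6, and N6 is joined to the end nitrogen N2. As drawn, N6 has a formal positive charge and N2 a formal negative charge. C3 is a methylene carbon with two hydrogens. Next along the chain stands a second methylene carbon, unlabelled, and this carbon bears a cyclobutane, a saturated ring of four carbons. The reaction as drawn is `O=[C:1]([CH:7]=[N+:6]=[N-:2])[CH2:3]CC1CCC1>>[N:2]#[N:6].O=[C:1]=[CH:7][CH2:3]CC1CCC1`. The step drawn here, read from left to right, is a Wolff rearrangement.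

Reading the two sides atom by atom gives the account of the step. On the left C3 is bonded to C1; on the right it is bonded to C7. C3-C7 forms and C3-C1 breaks, which moves the alkyl chain, with its methylene carbons and its ring, from the carbonyl carbon to the neighbouring carbon. C7-N6 breaks as well, and the two nitrogen atoms leave as dinitrogen, `[N:2]#[N:6]`. N6-N2 rises to a triple bond. C1-C7 rises to a double bond, and C1 keeps its oxygen: it ends as the central carbon of the ketene `O=[C:1]=[CH:7][CH2:3]CC1CCC1`, with a double bond to oxygen and a double bond to C7. C7 keeps its hydrogen and now bears C3. C3 keeps its two hydrogens, and the chain beyond it stands unchanged, cyclobutane included. The order of the carbons along the backbone is thereby altered: in the reactant C7 is the terminal carbon and C1 stands inside the chain, and in the ketene C1 is the terminal carbon and C7 stands inside it. The formal charges of the diazo group are gone on the right, where both products are drawn neutral. One bond forms, two break and two change order in this one step, and no bond of the cyclobutane is among them.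

How far a bond has come means the share that it has made of its change in Wiberg bond order between the path's two ends; energies are electronic, at B3LYP-D3(BJ)/def2-SVP, in the gas phase, counted from the minimum at the reactant end of the path. This step's barrier is 43.6 kcal/mol and its reaction energy -22.2 kcal/mol. The saddle point has C3-C7 at 2.23 Å (bond order 0.18), C3-C1 at 1.59 Å (bond order 0.80) and C7-N6 at 2.17 Å (bond order 0.23). At the saddle point the three forming and breaking bonds have come 39% of their way on the mean; its class, 90 steps computed alike, has a median of 40%, with eight of ten from 39% to 41%: this step lies at the lower edge of that span, within a point of its end. Cut in two at their median reaction energy, -23.2 kcal/mol, these steps stand so: the more downhill half has its saddle points at a median of 40%, the other half at 40%: within a point of each other: in this class the two halves do not part; this step is of the less downhill half. Beside two other classes computed alike, from the most downhill on, each with its median reaction energy and the median of how far the bonds have come at its saddle points: 165 steps of the kind a Curtius rearrangement: -47.7 kcal/mol, 35%; this step's own class, 90 steps: -23.2 kcal/mol, 40%; 210 steps of the kind a Diels-Alder reaction of an azine with an alkene: -7.0 kcal/mol, 42%. A next step of this step's class has one point to allow for around the class's median: eight of ten or more of its steps keep within that. With the geometries unchanged, a better level, ωB97M-V/def2-TZVP, gives this step a barrier of 33.4 kcal/mol and a reaction energy of -32.6 kcal/mol. At ωB97M-V/def2-TZVP the median reaction energy for this step's class would be about -33 kcal/mol in place of -23.2 kcal/mol. At ωB97M-V/def2-TZVP the median reaction energy for the Curtius rearrangement would be about -56 kcal/mol in place of -47.7 kcal/mol. At ωB97M-V/def2-TZVP the median reaction energy for the Diels-Alder reaction of an azine with an alkene would be about -13 kcal/mol in place of -7.0 kcal/mol.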